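In `C/[CH:8]=[N+:3](/C)[O-:1].C/[N:9]=[CH:4]/CC(F)(F)F>>C[C@@H:8]1[N:3](C)[O:1][N:9](C)[C@@H:4]1CC(F)(F)F`, a methyl group sits on C8 and another on N3 of the left-hand molecule, a methyl group sits on N9 of its partner, and C4 carries a methylene that leads on to a trifluoromethyl group. The step drawn here, read from left to right, is a 1,3-dipolar cycloaddition of a nitrone to an imine. This way round is one of two ways in which these two partners could add; calculation alone does not settle which way such partners take in an experiment.

The nitrone brings a three-atom unit, C8, N3 and O1, with a double bond between C8 and N3, a formal plus charge on N3 and a formal minus charge on O1. C8 also bears one hydrogen. The imine brings a two-atom unit, the double bond between C4 and N9, and C4 also bears one hydrogen. Two bonds form: C8-C4 joins the two carbon ends, and O1-N9 joins the nitrone's oxygen to the imine's nitrogen. C8-N3 drops to a single bond, and C4-N9 drops to a single bond. The transition state has the endo shape. What is new in `C[C@@H:8]1[N:3](C)[O:1][N:9](C)[C@@H:4]1CC(F)(F)F` is a five-membered ring with an oxygen between two nitrogens. N3 and O1 carry no formal charge in it. C8 and C4 are now stereocentres, C8 with its methyl group and hydrogen, C4 with its hydrogen and fluorinated side chain.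

The two barriers told here count from the separated molecules; in this class two molecules meet at the saddle point; all at B3LYP-D3(BJ)/def2-SVP, geometries and harmonic frequencies too, as ideal gases at 298.15 K and 1 atm each. A Gibbs free energy of activation adds to the electronic barrier the changes in zero-point energy, thermal enthalpy and, times minus the temperature, entropy. For this step the calculation gives 22.8 kcal/mol in electronic energy and 38.3 kcal/mol in free energy: its correction is +15.5 kcal/mol. Two molecules become one unit at the saddle point, so free motion turns into vibration: the entropy term alone comes to +14.6 kcal/mol. +15.0 kcal/mol is the median correction over 65 of the class's steps, and +14.4 kcal/mol to +15.8 kcal/mol holds four in five of them; the step told here lies inside that range. With only the electronic barrier of a further step in hand: add 15.0 kcal/mol, keep 0.8 kcal/mol as margin; at least four of five counted steps lay inside. This step's own sum, 37.8 kcal/mol, misses the computed 38.3 kcal/mol by 0.5 kcal/mol: inside the margin.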